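`[c:7]1(-[c:8]2[c:9]([Cl:4])cc(c[cH:3]2)NS(=O)(=O)C(C)(C)C)[n:10]([CH:1]2CCCCC2)c2c(cc(F)c(c2)OC(F)F)[c:2]1[C:5](N)=O`

Start with the rings: an indole and a separate benzene ring, joined by the single bond C7-C8, which leaves the indole from its five-membered ring. The outer six-membered ring of the indole carries a fluorine and a difluoromethoxy group on neighbouring carbons, and the separate benzene ring carries a sulfonamide, attached through nitrogen, whose sulfur holds a tert-butyl group. Here is the molecule: `[c:7]1(-[c:8]2[c:9]([Cl:4])cc(c[cH:3]2)NS(=O)(=O)C(C)(C)C)[n:10]([CH:1]2CCCCC2)c2c(cc(F)c(c2)OC(F)F)[c:2]1[C:5](N)=O`. C5 is the carbonyl carbon of the carboxamide on C2, H1 sits on the cyclohexyl carbon bonded to N10, and H3 sits on C3. You asked what it costs to carry one ring past the other, and C7-C8 is the moving part. The step is a turn around the bond linking two aromatic rings, through the plane. Of the four atoms beside the axis, N10 bears a branched alkyl carbon, C2 bears an acyl carbon, C3 bears a hydrogen and C9 bears a chlorine. Behind both geometries and energies stands a neural network potential named OrbMol v2.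

Working from the drawing and the motion alone, the forecaster reasoned that the ortho groups left little room for a flatter geometry at the start. It also judged conjugation across the axis too weak to pay for real flattening, and it therefore pictured the rings as almost perpendicular. It read the small departure from perpendicular as the rings easing the contacts of the chlorine with the cyclohexyl group and the amide. It took this flat passage as the harder of the options, because it pushed Cl4 straight into the branched cyclohexyl carbon while the smaller H3 met the carboxamide. It saw the chlorine against the cyclohexyl carbon as the dominant clash, and it allowed relief: the amide twisting out of the indole plane, the cyclohexyl turning H1 toward the chlorine, the angles at C7, C8 and N10 splaying, and the wider exterior angles of the five-membered ring helping somewhat. Even so, it concluded that the chlorine against a secondary alkyl group, the lost amide conjugation and the bending strain left a high barrier. It gave any conjugation gained in the flat form only minor weight.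

Now take what the calculation found, beginning with the geometry. The twist of one ring against the other moves from about 75° through 21° at the saddle point to about 80°. On the twist at the start the forecaster named 78°, which is about 3° too wide. At the saddle point C2 faces C3 and N10 faces C9. Where C2 passes C3, the nearest approach is C5···H3 at 2.19 Å, and where N10 passes C9, H1···Cl4 closes to 2.26 Å in the transition state. C7-C8 passes from 1.47 Å in the first minimum to 1.50 Å in the transition structure and to 1.48 Å in the second minimum. In the first minimum the angle C2-C7-C8 is 127°, at the transition state 122°, in the second minimum 129°. At the saddle point the torsion angle C2-C7-C8-C9 comes to 167°.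

The energies come last. Gas-phase electronic energy is meant, counted from the starting minimum, if nothing else is said. This step carries a barrier of 29.9 kcal/mol in electronic energy, alongside 30.8 kcal/mol as the free energy of activation at 298 K (Grimme's treatment of low modes). The barrier belongs to one starting conformer. On the barrier in electronic energy the forecaster offered 33.0 kcal/mol, which is 3.1 kcal/mol too high. The potential imitates ωB97M-V with def2-TZVPD. End minus start comes to 0.6 kcal/mol in electronic energy, and the two count as level, and the free energy of the step at 298 K comes to 0.8 kcal/mol. The passage with C2 facing C9 was not computed.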